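What does the molecule in `O=[C:7]1[NH:4]C[CH:6]=[CH:1][CH2:5]1>>O=[C:7]=[N:4]C[CH2:6][CH:1]=[CH2:5]` do, and how far is the barrier of that step corrected?

Begin with what sits at the reacting atoms as drawn. The reactant `O=[C:7]1[CH2:5][CH:1]=[CH:6]C[NH:4]1` is a six-membered ring amide. C7 carries the carbonyl oxygen and is bonded to N4 and to C5. N4 bears H4 and is linked through an unlabelled methylene carbon to C6. C5 is a methylene carbon next to the double bond between C1 and C6, and each of those two alkene carbons bears one hydrogen of its own. Sorted by what happens to the bonds, this step stands with steps that start from one molecule, from two public data sets, recomputed at one level, in which likewise a carbon-hydrogen bond forms, a carbon-carbon bond breaks, a hydrogen-nitrogen bond breaks, a carbon-carbon single bond becomes a double bond, a carbon-nitrogen single bond becomes a double bond and a carbon-carbon double bond becomes a single bond. Of a structure only the changing bonds, and which of them have an atom in common, decide on membership; 10 non-hydrogen atoms is the largest member's size.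

Now the changes, bond by bond. N4-H4 breaks and C6-H4 forms, which carries H4 from the nitrogen to the far alkene carbon. C7-C5 breaks, and this opens the ring. C7-N4 rises to a double bond. C5-C1 rises to a double bond, and C1-C6 drops to a single bond. At the saddle point the reacting atoms H4, N4, C7, C5, C1 and C6 form a ring of six atoms. The product `[CH2:5]=[CH:1][CH2:6]C[N:4]=[C:7]=O` is an open chain, new at both ends: an isocyanate group at one, where N4 bears no hydrogen and C7 has only its oxygen and N4 as neighbours, and a terminal double bond at the other. C6 now bears two hydrogens, the former H4 among them.

B3LYP-D3(BJ)/def2-SVP for energies, geometries and harmonic frequencies alike, an ideal gas at 298.15 K and 1 atm; in this class one molecule passes through the saddle point, and barriers count from the minimum at the reactant end of the path. To the electronic barrier are added the changes in zero-point energy and thermal enthalpy and the entropy term, which is minus the temperature times the change in entropy. This step's barrier goes from 88.6 kcal/mol in electronic energy to 84.6 kcal/mol in free energy: by -4.0 kcal/mol. Four in five of 44 counted steps of the class show a correction from -5.0 kcal/mol to -2.7 kcal/mol, median -4.2 kcal/mol; this step's correction lies inside that range. With only the electronic barrier of a further step in hand: take off 4.2 kcal/mol, keep 1.5 kcal/mol as margin; at least four of five counted steps lay inside. Tried on this step: 88.6 kcal/mol with 4.2 kcal/mol taken off comes to 84.4 kcal/mol; the calculation gives 84.6 kcal/mol: 0.2 kcal/mol off, inside the margin.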